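A: Start with what is drawn. The reactant `C[N:3]1[C@H](C=O)[CH2:5]1` is a ring of three atoms, one nitrogen and two carbons. N3 carries a methyl group. C5 is a methylene carbon of the ring, bonded directly to N3. The other ring carbon bears the aldehyde group.

B: And the product?

A: `C[NH+:3]1[C@H](C=O)[CH-:5]1`. The former H5 sits on N3, which now has a formal positive charge, and C5 has a formal negative charge. Two bonds are involved: C5-H5 breaks, N3-H5 forms. The reacting atoms N3, H5 and C5 make a ring of three atoms at the transition state.

B: Where does the aldehyde stand relative to the carbon that ends up negative?

A: One atom away: it sits on the neighbouring ring carbon, while C5 itself holds only hydrogen. The forecaster reasoned that the carbonyl group could therefore give the negative charge no direct help. It thought that the methyl group on nitrogen would do nothing for that charge either.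

B: What did that lead to for the energy?

A: The forecaster argued that unsolvated charges should put the product high above the reactant, so that the transition state should come late. It reasoned that a hydrogen bridging two atoms already bonded to each other would be a costly arrangement, and it expected the barrier to reflect that.

B: And the course of events?

A: The forecaster expected C5-H5 to lengthen before N3-H5 takes hold, since it thought that the lone pair could pick up the hydrogen only once it was pulled off carbon. It expected a single event with one transition state.

B: Then walk the path. Conventions, please.

A: For energies, the level is B3LYP-D3(BJ)/def2-SVP in the gas phase and the energies are given in electronic energy, unless something else is named; a barrier is counted from the minimum at the reactant end of the path. For bonding, bond orders are Wiberg bond orders in the IAO basis.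

B: Where does H5 stand as the stretch opens?

A: The calculation gives a clear position: at 1% of the stretch of the path in which the bonds change the electronic energy at B3LYP-D3(BJ)/def2-SVP in the gas phase is 44.0 kcal/mol above the minimum at the reactant end of the path, with N3-H5 at 1.65 Å (bond order 0.05), C5-H5 at 1.11 Å (0.88).

B: How high is the top?

A: The calculation gives a barrier of 70.2 kcal/mol in electronic energy above the minimum at the reactant end of the path at B3LYP-D3(BJ)/def2-SVP in the gas phase. On the same geometries it also gives a barrier of 68.7 kcal/mol in electronic energy above the minimum at the reactant end of the path at ωB97M-V/def2-TZVP//B3LYP-D3(BJ)/def2-SVP in the gas phase.

B: Against the estimate?

A: On the height, the blind forecast of 65.0 kcal/mol for the barrier in electronic energy above the minimum at the reactant end of the path at B3LYP-D3(BJ)/def2-SVP in the gas phase came out 5.2 kcal/mol too low.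

B: Where on the stretch is that top?

A: By the calculation, the transition state lies at 55% of the stretch of the path in which the bonds change. On its position, the blind forecast that the transition state would be late holds: judged by how far the bond changes have come, the transition state is late.

B: Now look beyond the top, at H5 between its two partners.

A: There the calculation shows that at 75% of the stretch of the path in which the bonds change the electronic energy at B3LYP-D3(BJ)/def2-SVP in the gas phase is 68.6 kcal/mol above the minimum at the reactant end of the path, with N3-H5 at 1.05 Å (bond order 0.73), C5-H5 at 1.62 Å (0.15).

B: Is there any second event on the way?

A: On the shape, the blind forecast that the path would run in one stage holds: the path runs in one stage.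

B: Which leaves the sequence of the two bonds.

A: The calculation locates both midpoints: C5-H5 reaches half of its change at 45% of the stretch of the path in which the bonds change, and N3-H5 reaches half of its change at 47% of that stretch. On the sequence, the blind forecast that C5-H5 would change before N3-H5 along the path stays open: the calculation does not settle it.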